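How high is the barrier of the step `C/[N:7]=[N+:1](\C)[N-:3]c1cccc(Cl)c1.C[C:4]#[CH:5]>>C[N:7]1[N:1](C)[N:3](c2cccc(Cl)c2)[C:4](C)=[CH:5]1`, and how far does its number differ from level to level?

The ring in which the bonds change holds five atoms at the saddle point: N7, N1, N3, C4 and C5. As drawn, from left to right, this step is a 1,3-dipolar cycloaddition of an azimine to an alkyne. In the azimine, N7 carries a methyl group and is drawn double to N1, N1 carries another methyl group and the formal positive charge, and N3 carries the formal negative charge and the chlorophenyl group. In the alkyne, C4 carries a methyl group and C5 a hydrogen. Two bonds form, N7-C5 and N3-C4, and they close the ring of the product. N7-N1 drops to a single bond, and the triple bond C5-C4 is a double bond in the product.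

The saddle point and the minima on both sides were optimised at B3LYP-D3(BJ)/def2-SVP, and each other level is a single point on those structures. How high does the saddle point lie at each level, and what does each level give for the whole step?

What follows is electronic energy at B3LYP-D3(BJ)/def2-SVP in the gas phase wherever nothing else is named, with each barrier counted from the separated molecules. The calculation gives an 11.5 kcal/mol barrier in electronic energy above the separated molecules at B3LYP-D3(BJ)/def2-SVP in the gas phase. The whole step comes out at a reaction energy of -64.0 kcal/mol in electronic energy between the separate, relaxed molecules of the two sides at B3LYP-D3(BJ)/def2-SVP in the gas phase.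

Next comes PBE0-D3(BJ)/def2-SVP, which has the basis set of the geometry's own level and another functional. Its single point yields a 10.2 kcal/mol barrier in electronic energy above the separated molecules at PBE0-D3(BJ)/def2-SVP//B3LYP-D3(BJ)/def2-SVP in the gas phase. Set against B3LYP-D3(BJ)/def2-SVP, PBE0-D3(BJ)/def2-SVP//B3LYP-D3(BJ)/def2-SVP lowers the barrier, counted from the separated molecules, by 1.3 kcal/mol, both in electronic energy in the gas phase. For the whole step, the answer here is a reaction energy of -72.2 kcal/mol in electronic energy between the separate, relaxed molecules of the two sides at PBE0-D3(BJ)/def2-SVP//B3LYP-D3(BJ)/def2-SVP in the gas phase.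

Then comes M06-2X/def2-TZVP, with another functional and another basis set. The saddle point there carries a 17.1 kcal/mol barrier in electronic energy above the separated molecules at M06-2X/def2-TZVP//B3LYP-D3(BJ)/def2-SVP in the gas phase. The whole step stands at a reaction energy of -60.7 kcal/mol in electronic energy between the separate, relaxed molecules of the two sides at M06-2X/def2-TZVP//B3LYP-D3(BJ)/def2-SVP in the gas phase. Set against B3LYP-D3(BJ)/def2-SVP, M06-2X/def2-TZVP//B3LYP-D3(BJ)/def2-SVP raises the barrier, counted from the separated molecules, by 5.6 kcal/mol, both in electronic energy in the gas phase.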